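Which bonds have to be made and which broken here? Read them off the drawing with me: `COC(=O)C[C:1](=[CH2:8])[C:4](C(=O)OC)=[N+:7]=[N-:2]>>COC(=O)C[C:1]1=[C:4](C(=O)OC)[N:7]=[N:2][CH2:8]1`. As drawn, from left to right, this step is a 1,5-electrocyclisation of a vinyldiazo compound to a 3H-pyrazole.

You need exactly one new bond, C8-N2, and it joins the two ends of the chain. What is lost? You find no bond broken outright on the product side. The other changes are changes of drawn bond order: C8-C1 and C4-N7 drop to single bonds, and C1-C4 rises to a double bond.

Now take each side in turn. On the left you have an open chain. C8 is a terminal methylene, doubly bonded to C1, and C4 carries the diazo group, with a formal positive charge on N7 and a formal negative charge on N2, the outer nitrogen. How large is the ring on the right? It has five atoms, three carbons and two nitrogens, and it carries no formal charge. There, N7 and N2 stand double-bonded to each other, between C4 and C8. What else sits at the reacting atoms? C1 bears a methylene carrying a methyl ester, C4 bears a methyl ester directly, C8 has two hydrogens, and N2 has none.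

Electronic energies in the gas phase are used throughout; a reaction energy is the difference between the reactant and the product, each at its lowest located minimum; the two levels differ in how the energy is computed, not in the structures: the geometries are those of B3LYP-D3(BJ)/def2-SVP. This step's reaction energy is -3.5 kcal/mol at B3LYP-D3(BJ)/def2-SVP and -9.2 kcal/mol at ωB97M-V/def2-TZVP: the reaction energy shifts by -5.7 kcal/mol. Over 97 counted steps of this class, shifts run from -7.8 kcal/mol to -5.7 kcal/mol in eight cases of ten, with a median of -6.7 kcal/mol; among those counted, this step lies at the upper end of that span. Given a further step of the class, the class's rule gives that step's reaction energy at ωB97M-V/def2-TZVP as the one at B3LYP-D3(BJ)/def2-SVP less 6.7 kcal/mol, with a margin of 1.1 kcal/mol, that span's farthest reach from its median; what the margin covers is the shift's spread among the counted steps, not the error of either level. For this step the rule yields -3.5 kcal/mol less 6.7 kcal/mol, that is -10.2 kcal/mol, where ωB97M-V/def2-TZVP gives -9.2 kcal/mol, a gap of 1.0 kcal/mol, inside the margin.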